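`[CH:6]#[N+:3][S-:4].COC(=O)O[CH:2]=[C:7](C)C>>COC(=O)O[C@H:2]1[S:4][N:3]=[CH:6][C:7]1(C)C`

`C[C:6]#[N+:3][S-:4].COC(=O)O[CH:2]=[C:7](C)C>>COC(=O)O[C@@H:2]1[S:4][N:3]=[C:6](C)[C:7]1(C)C`

One class holds both reactions shown: taken from left to right as drawn, either one is a 1,3-dipolar cycloaddition of a nitrile sulfide to an alkene.

One thing separates the two drawings: the group on C6, a hydrogen atom in the hydrogen member and a methyl group in the methyl member. Left-hand side, both members: a nitrile sulfide, the chain C6, N3, S4, with a triple bond C6-N3, a formal plus on N3 and a formal minus on S4, beside an alkene that is the same molecule in both. The alkene's C2 carries one hydrogen and the oxygen of a methyl carbonate group, its C7 carries two methyl groups, and C7-C2 is a double bond. Right-hand side, both members: one uncharged molecule, a five-membered ring of C2, S4, N3, C6 and C7. C6-C7 forms and S4-C2 forms. C7-C2 drops to a single bond, and C6-N3 is drawn as a double bond in place of the triple bond. No pair of atoms loses its connection altogether. The varied group sits on C6 on the left-hand side, the carbon end of the nitrile sulfide, directly on an atom whose bonds change. On the right-hand side it stands on C6 again, now a ring carbon, directly on such an atom.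

The four reaction energies are electronic energies, computed for the gas phase; reactants and products keep the structures optimised at B3LYP-D3(BJ)/def2-SVP, at whichever level their energy is computed; reaction energies are ranked with their signs, the more negative being the lower, and not ranked at 1.0 kcal/mol or less apart; a reaction energy is, for both members, the difference between the separate, relaxed molecules of the two sides, left-hand side subtracted from right-hand side.

The hydrogen member has a reaction energy of -35.2 kcal/mol at B3LYP/def2-SVP, the methyl member one of -30.4 kcal/mol, so that the hydrogen member lies 4.8 kcal/mol lower.

For the reaction energy at B3LYP-D3(BJ)/def2-SVP the calculation returns -44.0 kcal/mol for the hydrogen member and -41.2 kcal/mol for the methyl member, so that the hydrogen member lies 2.8 kcal/mol lower.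

The methyl member's reaction energy less the hydrogen member's equals the energy of an exchange on paper, in which the methyl member's reaction runs forwards and the hydrogen member's backwards.

Putting B3LYP-D3(BJ)/def2-SVP in place of B3LYP/def2-SVP shifts the hydrogen member's reaction energy by -8.8 kcal/mol and the methyl member's by -10.8 kcal/mol; that takes the difference from +4.8 kcal/mol to +2.8 kcal/mol: a change of 2.0 kcal/mol.

For 1,131 pairs from 621 reactions of the class, 0.9 kcal/mol is the median size of a difference's change, 10.1 kcal/mol that of a reaction energy's shift; in eight pairs out of ten the change is 1.9 kcal/mol or less; for the 879 pairs that can be ranked at B3LYP/def2-SVP, the ranking at B3LYP-D3(BJ)/def2-SVP is the same in 792, reversed in 6 and too close to call in 81; this pair is part of that count.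

On a further pair from this class, the difference at B3LYP/def2-SVP is kept as the estimate at B3LYP-D3(BJ)/def2-SVP, with 1.9 kcal/mol either way covering eight cases out of ten; the lower member stays the lower in 792 of 879 pairs that can be ranked; single reaction energies are shifted at least twice as much, 10.1 kcal/mol against 0.9 kcal/mol in the median; what is measured is the change of level, not the error of either level.

For this pair the rule is off by 2.0 kcal/mol, a miss outside the 1.9 kcal/mol that covers eight pairs in ten; at B3LYP/def2-SVP as at B3LYP-D3(BJ)/def2-SVP, the lower reaction energy belongs to the hydrogen member.

How often such an estimate holds was counted on some computed cases of the class; for further cases it may hold less often.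

B3LYP-D3(BJ)/def2-SVP puts the reaction energies too high: on the same geometries ωB97M-V/def2-TZVP gives -52.9 kcal/mol for the hydrogen member and -50.2 kcal/mol for the methyl member.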